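`CC(C)[S@:5]([S:1][CH3:6])=[O:9]`

Start with what is drawn. S5 carries an isopropyl group, a double bond to O9 and a single bond to S1. S1 carries a plain methyl group, C6, and H6 is one of the hydrogens on that carbon. The reaction as drawn:

`CC(C)[S@:5]([S:1][CH3:6])=[O:9]>>[CH2:6]=[S:1].CC(C)[S:5][OH:9]`

As drawn, from left to right, this step is a syn elimination of a thiosulfinate over five centres, giving a thiocarbonyl compound and a sulfenic acid.

Reading the two sides, H6-O9 forms, while H6-C6 and S1-S5 break. C6-S1 rises to a double bond and S5-O9 drops to a single bond. The ring at the transition state has five atoms: H6, C6, S1, S5 and O9. The isopropyl group stands outside that ring.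

What would one expect from the structures alone? The forecaster reasoned that H6 on a plain methyl carbon would get no help from adjacent unsaturation. It reasoned that the sulfinyl oxygen would accept the proton reasonably well. It also thought that the weak and long S1-S5 bond would make the cyclic geometry attainable. A strong carbon-hydrogen bond would have to break with only a weak thiocarbonyl forming in return, and that cost should keep the barrier above a simple bond rotation. For the overall balance, the forecaster reasoned that the step would trade S1-S5 and H6-C6 for H6-O9 and a carbon-sulfur double bond. The new oxygen-hydrogen bond should be strong, but the carbon-sulfur pi bond should be weak and the sulfenic acid should not be stabilised much. The forecaster concluded that the reaction would be uphill.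

Now the numbers. The level is ωB97M-V/def2-TZVP//B3LYP-D3(BJ)/def2-SVP in the gas phase, the energies are given in electronic energy and a barrier is counted from the reactant at its lowest located minimum, unless something else is named. The calculation gives a barrier of 28.2 kcal/mol at ωB97M-V/def2-TZVP//B3LYP-D3(BJ)/def2-SVP in the gas phase, in electronic energy, above the reactant at its lowest located minimum. The blind forecast of 30.0 kcal/mol for the barrier in electronic energy above the reactant at its lowest located minimum at ωB97M-V/def2-TZVP//B3LYP-D3(BJ)/def2-SVP in the gas phase came out 1.8 kcal/mol too high, which counts as a hit.

The count can also start at the end of the path itself, and there the climb comes out as a barrier of 28.2 kcal/mol at ωB97M-V/def2-TZVP//B3LYP-D3(BJ)/def2-SVP in the gas phase, in electronic energy, above the minimum at the reactant end of the path.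

Next, the same structures under other levels. Keeping the structures of the saddle point and of the minima on both sides as B3LYP-D3(BJ)/def2-SVP gave them, the barrier in electronic energy above the reactant at its lowest located minimum in the gas phase is 17.9 kcal/mol at B3LYP-D3(BJ)/def2-SVP, 18.5 kcal/mol at PBE0-D3(BJ)/def2-SVP, 23.6 kcal/mol at ωB97X-D/6-311+G(d,p), 21.0 kcal/mol at ωB97X-D/def2-SVP and 28.2 kcal/mol at ωB97M-V/def2-TZVP. Taking the shifts one at a time, going from B3LYP-D3(BJ)/def2-SVP to PBE0-D3(BJ)/def2-SVP//B3LYP-D3(BJ)/def2-SVP, in electronic energy in the gas phase, moves the barrier, counted from the reactant at its lowest located minimum, by 0.6 kcal/mol: the two values count as about the same. Going from B3LYP-D3(BJ)/def2-SVP to ωB97X-D/def2-SVP//B3LYP-D3(BJ)/def2-SVP, in electronic energy in the gas phase, raises the barrier, counted from the reactant at its lowest located minimum, by 3.1 kcal/mol. And going from B3LYP-D3(BJ)/def2-SVP to ωB97X-D/6-311+G(d,p)//B3LYP-D3(BJ)/def2-SVP, in electronic energy in the gas phase, raises the barrier, counted from the reactant at its lowest located minimum, by 5.7 kcal/mol.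

Last, where the step leads. The step has a reaction energy of 26.6 kcal/mol at ωB97M-V/def2-TZVP//B3LYP-D3(BJ)/def2-SVP in the gas phase, in electronic energy, between the separate, relaxed molecules of the two sides. The blind forecast of 8.0 kcal/mol for the reaction energy in electronic energy between the separate, relaxed molecules of the two sides at ωB97M-V/def2-TZVP//B3LYP-D3(BJ)/def2-SVP in the gas phase came out 18.6 kcal/mol too low. The path has a reaction energy of 23.4 kcal/mol at ωB97M-V/def2-TZVP//B3LYP-D3(BJ)/def2-SVP in the gas phase, in electronic energy, between the minima at the two ends of the path. It also has a reaction energy of 14.3 kcal/mol at B3LYP-D3(BJ)/def2-SVP in the gas phase, in electronic energy, between the minima at the two ends of the path.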